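In `N#CC[N:4]=[N+:7]=[N-:8].c1cncc([C:6]#[CH:2])c1>>N#CC[n:4]1[n:7][n:8][cH:2][c:6]1-c1cccnc1`, the bonds to be made are N4-C6 and N8-C2, and those whose atoms stay joined while the bonding between them is redrawn as aromatic are N4-N7, N7-N8 and C6-C2. As drawn, from left to right, this step is a 1,3-dipolar cycloaddition of an azide to an alkyne. The azide is `N#CC[N:4]=[N+:7]=[N-:8]`, a chain of three nitrogens. N4 is the inner end of that chain and carries a methylene group, and the methylene carbon in turn carries the cyano group. N7 is the middle atom, drawn with a positive formal charge, and N8 is the terminal atom, drawn with a negative formal charge and bearing no substituent. N4-N7 and N7-N8 are both drawn as double bonds. The alkyne is `c1cncc([C:6]#[CH:2])c1`, a pyridine that carries the ethynyl group meta to the ring nitrogen. C6 is the internal alkyne carbon, bonded to that ring carbon, and C2 is the terminal alkyne carbon, bearing one hydrogen. C6-C2 is drawn as a triple bond. The labels pair the ends of the two molecules: N4, the substituted end of the azide, meets C6, the substituted end of the alkyne, and N8, the unsubstituted end, meets C2, the end with the hydrogen. The cyano group and the pyridine nitrogen are drawn alike on both sides of the arrow. The product, `N#CC[n:4]1[n:7][n:8][cH:2][c:6]1-c1cccnc1`, holds one new ring, a five-membered triazole of N4, N7, N8, C2 and C6, closed by the new bonds N4-C6 and N8-C2. In it N4 bears the cyanomethyl group, C6 the pyridine ring and C2 its hydrogen, so the two substituents stand on neighbouring ring atoms. On geometries from B3LYP-D3(BJ)/def2-SVP throughout: electronic energies in the gas phase, with barriers from the separated molecules. 20.7 kcal/mol at M06-2X/def2-TZVP, 17.8 kcal/mol at ωB97M-V/def2-TZVP: this step's barrier moves by -2.9 kcal/mol between the two. For that change the class's median is -2.7 kcal/mol over 131 steps computed alike; eight of ten lie between -3.2 kcal/mol and -2.3 kcal/mol; this step lies inside that span. In eight of ten or more of these steps the class's median, added to the barrier at M06-2X/def2-TZVP, gave the barrier at ωB97M-V/def2-TZVP to within 0.5 kcal/mol: on a next step of the class computed alike allow for that much. This step's own sum, 18.0 kcal/mol, misses its barrier at ωB97M-V/def2-TZVP by 0.2 kcal/mol: within the allowance; with nothing added the two barriers lie 2.9 kcal/mol apart; this step is itself among the 131 steps counted.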